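When these two molecules join into a ring, which carbon of the triple bond ends up on which end of the other molecule, and does the calculation pick one of the two ways?

Let us begin with what the two ways have in common. Both start from one pair of molecules, `c1ccc([C:5]#[N+:3][CH2-:6])cc1` and `Fc1cccc([C:8]#[CH:1])c1`. In the former, a phenyl ring is bonded to C5, C5 is triply bonded to the positively charged N3, and N3 carries C6, a methylene end with the negative charge. In the latter, C8 bears the fluorophenyl ring, C1 bears only a hydrogen, and these two carbons share the triple bond. Whichever way the pair meets, C5 and C6 each take one carbon of the triple bond, and two new bonds form. No bond breaks in either reaction as drawn, and every atom of the pair stays in the product. Each product holds a five-membered ring with one nitrogen in it. The triple bond between C8 and C1 ends as a double bond in that ring, as does the one between C5 and N3; C1 keeps its hydrogen, and C6 keeps both of its hydrogens.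

Now the fork. The substituted carbon at substituted carbon path joins the two carbons that carry rings: C5-C8 forms and C6-C1 forms, in the reaction `c1ccc([C:5]#[N+:3][CH2-:6])cc1.Fc1cccc([C:8]#[CH:1])c1>>Fc1cccc([C:8]2=[CH:1][CH2:6][N:3]=[C:5]2c2ccccc2)c1`. It leads to `Fc1cccc([C:8]2=[CH:1][CH2:6][N:3]=[C:5]2c2ccccc2)c1`, where C5 and C8 are neighbours in the ring. The substituted carbon at unsubstituted carbon path pairs the atoms the other way, in the reaction `c1ccc([C:5]#[N+:3][CH2-:6])cc1.Fc1cccc([C:8]#[CH:1])c1>>Fc1cccc([C:8]2=[CH:1][C:5](c3ccccc3)=[N:3][CH2:6]2)c1`. Here C5-C1 forms and C6-C8 forms, which gives `Fc1cccc([C:8]2=[CH:1][C:5](c3ccccc3)=[N:3][CH2:6]2)c1`, with C1 standing between C5 and C8.

Three questions are open. How far have the new bonds come at each transition state? How high is each barrier? And where do the two transition states differ?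

Start with the new bonds, where one convention comes in: the bond orders are of Wiberg's kind, in the IAO basis and the charges are IAO charges, at B3LYP-D3(BJ)/def2-SVP. C5-C8 stands at 12% of its change in bond order at the transition state of the substituted carbon at substituted carbon path, and C6-C1 stands at 24% of its change in bond order. Turning to the other pairing, C5-C1 stands at 21% of its change in bond order at the transition state of the substituted carbon at unsubstituted carbon path, and C6-C8 stands at 15% of its change in bond order. Where do these saddle points stand on the way to the ring? The transition state is early in both paths.

Next comes the height of each barrier, and here a second convention is needed: unless something else is named, an energy here is an electronic energy at ωB97M-V/def2-TZVP on geometries from B3LYP-D3(BJ)/def2-SVP in the gas phase, and a barrier is counted from the separated molecules. Each path has its barrier, and the two can be read side by side: the barrier in electronic energy above the separated molecules at ωB97M-V/def2-TZVP//B3LYP-D3(BJ)/def2-SVP in the gas phase on the substituted carbon at unsubstituted carbon path, 7.6 kcal/mol, and that on the substituted carbon at substituted carbon path, 7.8 kcal/mol, are about the same. How wide is the gap between them? The barrier in electronic energy above the separated molecules at ωB97M-V/def2-TZVP//B3LYP-D3(BJ)/def2-SVP in the gas phase of the substituted carbon at substituted carbon path and that of the substituted carbon at unsubstituted carbon path lie 0.2 kcal/mol apart, which counts as about the same. Can one path be named over the other, then? The substituted carbon at unsubstituted carbon path and the substituted carbon at substituted carbon path lie too close to name a winner.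

What still sets the two transition states apart? Look at the charges, beginning with the carbon that carries the phenyl ring: the charge on C5 at the transition state of the substituted carbon at substituted carbon path, 0.12 e, is more positive than that at the transition state of the substituted carbon at unsubstituted carbon path, 0.05 e. Then take the methylene end: the charge on C6 at the transition state of the substituted carbon at unsubstituted carbon path, -0.23 e, is more positive than that at the transition state of the substituted carbon at substituted carbon path, -0.27 e. On the partner with the triple bond, the two carbons carry -0.07 e on C8 at the transition state of the substituted carbon at substituted carbon path and -0.23 e on C1. On the other path, these two atoms carry -0.07 e on C8 at the transition state of the substituted carbon at unsubstituted carbon path and -0.22 e on C1.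

Now the two products, which hold the same atoms joined in a different order. Their reaction energies can be set side by side: the reaction energy in electronic energy between the separate, relaxed molecules of the two sides at ωB97M-V/def2-TZVP//B3LYP-D3(BJ)/def2-SVP in the gas phase on the substituted carbon at substituted carbon path, -95.4 kcal/mol, is higher than that on the substituted carbon at unsubstituted carbon path, -97.3 kcal/mol. Last, take the two saddle points once more, with the energy taken from the geometry calculation itself: the barrier in electronic energy above the separated molecules at B3LYP-D3(BJ)/def2-SVP in the gas phase on the substituted carbon at substituted carbon path, 2.6 kcal/mol, is lower than that on the substituted carbon at unsubstituted carbon path, 3.8 kcal/mol.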